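On the left of `O=[C:5]=[CH:1]Cl.O=[N+]([O-])c1cccc([CH:2]=[O:4])c1>>O=[N+]([O-])c1cccc([C@@H:2]2[C@@H:1](Cl)[C:5](=O)[O:4]2)c1`, a chlorine atom and a hydrogen sit on C1, the outer carbon of the ketene, and its neighbour C5 carries the ketene oxygen. On the aldehyde side, C2 bears a hydrogen and a benzene ring and is doubly bonded to O4, and a nitro group stands on that ring, meta to C2.

The step drawn here, read from left to right, is a [2+2] cycloaddition of a ketene with a carbonyl compound to a beta-lactone.

Which two molecules meet? `O=[C:5]=[CH:1]Cl` is chloroketene, with two cumulated double bonds: one from C1 to C5, the other from C5 to its oxygen. `O=[N+]([O-])c1cccc([CH:2]=[O:4])c1` is meta-nitrobenzaldehyde. Its nitro group is drawn with a plus charge on nitrogen and a minus charge on one oxygen, and it is drawn the same on both sides of the arrow.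

Which bonds are new? Two bonds form. C1-C2 joins the chlorine-bearing carbon of the ketene to the aldehyde carbon. C5-O4 joins the central carbon of the ketene to the aldehyde oxygen.

What happens to the double bonds already there? C1-C5 drops to a single bond. C2-O4 drops to a single bond. The double bond from C5 to its outer oxygen stands on both sides as drawn, and the chlorine stays on C1. No bond breaks.

What is new in the product? `O=[N+]([O-])c1cccc([C@@H:2]2[C@@H:1](Cl)[C:5](=O)[O:4]2)c1` holds a four-membered ring of C1, C2, O4 and C5. C1 now bears chlorine and hydrogen inside that ring, C2 bears the nitrophenyl group and hydrogen, and C5 is the ring's carbonyl carbon. C1 and C2 are each drawn with a defined configuration.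

On geometries from B3LYP-D3(BJ)/def2-SVP throughout: electronic energies in the gas phase, with barriers from the separated molecules.

This step's barrier is 10.4 kcal/mol at B3LYP-D3(BJ)/def2-SVP and 12.7 kcal/mol at B3LYP-D3(BJ)/def2-TZVP: it moves by +2.3 kcal/mol.

In its class, 357 steps computed alike, the same change comes to +3.0 kcal/mol in the median and to between +2.2 kcal/mol and +4.1 kcal/mol in eight of ten: this step lies inside that span.

What to allow for on a next step of this class computed alike: 1.1 kcal/mol around the barrier at B3LYP-D3(BJ)/def2-SVP with the class's median added, as in eight of ten or more of these steps.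

For this step the sum is 13.4 kcal/mol and the barrier at B3LYP-D3(BJ)/def2-TZVP 12.7 kcal/mol: 0.7 kcal/mol apart, within the allowance.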